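`N#CC[C:6]1(CC#N)[N:3]=[N:8][C:2]2(CCCC2)[S:1]1`

I begin with the groups. Two cyanomethyl groups sit on C6, and S1 and N3 are its ring neighbours. C2 also belongs to a cyclopentane ring, with S1 and N8 beside it. The ring holding S1, C6, N3, N8 and C2 has five atoms. I write the step out: `N#CC[C:6]1(CC#N)[N:3]=[N:8][C:2]2(CCCC2)[S:1]1>>N#CC[C:6](CC#N)=[S+:1][C-:2]1CCCC1.[N:3]#[N:8]`. C6-N3 breaks and N8-C2 breaks. That is two bonds gone, and the five-membered ring opens. C6-S1 rises to a double bond, and N3-N8 rises to a triple bond. N3 and N8 leave as dinitrogen, and the other product carries a plus charge on S1 and a minus charge on C2.

As drawn, from left to right, this step is a loss of dinitrogen from a 2,5-dihydro-1,3,4-thiadiazole to a reactive thiocarbonyl ylide, which goes on to a thiirane in the Barton-Kellogg olefination.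

I take my geometries from B3LYP-D3(BJ)/def2-SVP in the gas phase. The saddle point and the minima on both sides were optimised there, and every other level is a single point on those structures. How high is the barrier? How far does it differ from level to level? What happens to the reaction energy?

I need energies now. Energies are given in electronic energy at B3LYP-D3(BJ)/def2-SVP in the gas phase and a barrier is counted from the reactant at its lowest located minimum, unless something else is named. The step faces a barrier of 30.9 kcal/mol in electronic energy above the reactant at its lowest located minimum at B3LYP-D3(BJ)/def2-SVP in the gas phase. Its two sides are separated by a reaction energy that comes to 16.5 kcal/mol in electronic energy between the separate, relaxed molecules of the two sides at B3LYP-D3(BJ)/def2-SVP in the gas phase.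

I take the dispersion term away. On those geometries the step has a barrier of 30.5 kcal/mol in electronic energy above the reactant at its lowest located minimum at B3LYP/def2-SVP//B3LYP-D3(BJ)/def2-SVP in the gas phase. Beside it stands a reaction energy that comes to 9.5 kcal/mol in electronic energy between the separate, relaxed molecules of the two sides at B3LYP/def2-SVP//B3LYP-D3(BJ)/def2-SVP in the gas phase. At B3LYP-D3(BJ)/def2-SVP, in electronic energy, the D3(BJ) dispersion term moves the barrier, counted from the reactant at its lowest located minimum, by 0.4 kcal/mol: the two values count as about the same.

I change the basis set next. Here the step has a barrier of 29.7 kcal/mol in electronic energy above the reactant at its lowest located minimum at B3LYP/6-31G(d)//B3LYP-D3(BJ)/def2-SVP in the gas phase. Its partner is a reaction energy that comes to 12.6 kcal/mol in electronic energy between the separate, relaxed molecules of the two sides at B3LYP/6-31G(d)//B3LYP-D3(BJ)/def2-SVP in the gas phase. In electronic energy in the gas phase, the change from B3LYP-D3(BJ)/def2-SVP to B3LYP/6-31G(d)//B3LYP-D3(BJ)/def2-SVP lowers the barrier, counted from the reactant at its lowest located minimum, by 1.2 kcal/mol.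

The dispersion term comes back with another basis set. I now read a barrier of 25.5 kcal/mol in electronic energy above the reactant at its lowest located minimum at B3LYP-D3(BJ)/def2-TZVP//B3LYP-D3(BJ)/def2-SVP in the gas phase. The two sides stand at a reaction energy that comes to 5.6 kcal/mol in electronic energy between the separate, relaxed molecules of the two sides at B3LYP-D3(BJ)/def2-TZVP//B3LYP-D3(BJ)/def2-SVP in the gas phase. In electronic energy in the gas phase, the change from B3LYP-D3(BJ)/def2-SVP to B3LYP-D3(BJ)/def2-TZVP//B3LYP-D3(BJ)/def2-SVP lowers the barrier, counted from the reactant at its lowest located minimum, by 5.4 kcal/mol.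

I switch again. The step now shows a barrier of 31.9 kcal/mol in electronic energy above the reactant at its lowest located minimum at PBE0-D3(BJ)/def2-TZVP//B3LYP-D3(BJ)/def2-SVP in the gas phase. With it comes a reaction energy that comes to 13.4 kcal/mol in electronic energy between the separate, relaxed molecules of the two sides at PBE0-D3(BJ)/def2-TZVP//B3LYP-D3(BJ)/def2-SVP in the gas phase. In electronic energy in the gas phase, the change from B3LYP-D3(BJ)/def2-SVP to PBE0-D3(BJ)/def2-TZVP//B3LYP-D3(BJ)/def2-SVP moves the barrier, counted from the reactant at its lowest located minimum, by 1.0 kcal/mol: the two values count as about the same.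

One level remains. The calculation there has a barrier of 35.5 kcal/mol in electronic energy above the reactant at its lowest located minimum at ωB97X-D/6-311+G(d,p)//B3LYP-D3(BJ)/def2-SVP in the gas phase. I note a reaction energy that comes to 17.1 kcal/mol in electronic energy between the separate, relaxed molecules of the two sides at ωB97X-D/6-311+G(d,p)//B3LYP-D3(BJ)/def2-SVP in the gas phase. In electronic energy in the gas phase, the change from B3LYP-D3(BJ)/def2-SVP to ωB97X-D/6-311+G(d,p)//B3LYP-D3(BJ)/def2-SVP raises the barrier, counted from the reactant at its lowest located minimum, by 4.6 kcal/mol. Outside that comparison, ωB97M-V/def2-TZVP, which benchmarks usually find more accurate, gives this step a reaction energy of +12.3 kcal/mol on the same geometries. ωB97M-V/def2-TZVP also gives this step a barrier of 34.4 kcal/mol, though there it is not clearly the better level.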